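Where between the two ends of the path does the transition state of this step lie? The step as drawn is `N#CC[C:6](CC#N)=[O+:1][O-:3].Fc1ccccc1C[OH:9]>>N#CC[C:6](CC#N)([O:1][OH:3])[O:9]Cc1ccccc1F`. As drawn, from left to right, this step is an addition of the O-H bond of a single water or alcohol molecule across a carbonyl oxide, computed in the gas phase. Partner A is `N#CC[C:6](CC#N)=[O+:1][O-:3]`, which bears O1, O3 and C6, and partner B is `[OH:9]Cc1ccccc1F`, which bears H9 and O9.

Read the drawing from the central carbon of partner A. C6 carries two methylene groups, each ending in a cyano group, and it is joined to O1, which bears the formal positive charge. O1 is in turn joined to O3, the terminal oxygen with the formal negative charge. Partner B is a benzene ring with a fluorine atom on the carbon next to the one holding a methylene group, and that methylene group carries the hydroxyl oxygen O9 with its hydrogen H9. Two bonds have to form, C6-O9 and O3-H9, and one has to break, O9-H9. C6-O1 drops to a single bond. In the product C6 holds four single bonds, to two methylene carbons, O1 and O9, and O3 holds the former H9.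

Three questions stand open. How long are the reacting bonds at the saddle point? Does the hydrogen leave one oxygen in the same motion that brings it to the other? Which partner gives electrons, and what does it cost to bring each partner into shape?

The optimised saddle point has a single imaginary frequency of 333i cm-1. Its geometry shows lengths of 2.05 Å for C6-O9 and 1.49 Å for O3-H9 and 1.06 Å for O9-H9 at the transition state. The path starts with O9-H9 at 0.99 Å at the reactant end of the path. At its other end stand C6-O9 at 1.40 Å at the product end of the path and O3-H9 at 0.97 Å.

Bond orders are Wiberg bond orders in the IAO basis and charges are IAO charges, at B3LYP-D3(BJ)/def2-SVP. The saddle point carries a C6-O9 bond order of 0.31 at the transition state, an O3-H9 bond order of 0.26 and an O9-H9 bond order of 0.62. The three forming and breaking bonds have made 24% of their change in bond order on average. Between reactant and product, the transition state is early, and the path has a single stage. For H9, along the path O3-H9 and O9-H9 change together, and O3-H9 and O9-H9 are about equally far along at the transition state.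

Now the electrons. Among the frontier orbitals, the gap from the HOMO of partner A to the LUMO of partner B at B3LYP-D3(BJ)/def2-SVP, 6.7 eV, is larger than the gap from the HOMO of partner B to the LUMO of partner A at B3LYP-D3(BJ)/def2-SVP, 3.9 eV. As for charge, Partner B has given up 0.09 e of charge at the transition state, and partner A has taken up 0.09 e of charge at the transition state.

The energies come next. The level is M06-2X/def2-TZVP//B3LYP-D3(BJ)/def2-SVP in the gas phase, the energies are given in free energy (harmonic, 1 M) and a barrier is counted from the complex of the two partners, unless something else is named. What does bending each partner into shape cost? In the calculation, the electronic distortion energy of partner B at B3LYP-D3(BJ)/def2-SVP in the gas phase, 7.8 kcal/mol, is smaller than that of partner A, 17.4 kcal/mol. The partners in that shape meet with an electronic interaction energy of -36.7 kcal/mol between the two distorted partners at the transition state at B3LYP-D3(BJ)/def2-SVP in the gas phase.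

How high is the barrier? The calculation arrives at an 8.3 kcal/mol barrier at M06-2X/def2-TZVP//B3LYP-D3(BJ)/def2-SVP in the gas phase, in free energy (harmonic, 1 M), above the complex of the two partners. The step ends with a reaction energy of -37.9 kcal/mol at M06-2X/def2-TZVP//B3LYP-D3(BJ)/def2-SVP in the gas phase, in free energy (harmonic, 1 M), between the minima at the two ends of the path.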